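Study notes, the step as drawn: `[c:4]1(c2c([c:8](O)[cH:9][c:7]1[O:5][CH2:6][CH:2]=[CH2:3])c(O)cc(-c1ccccc1)n2)C1CCN(C)CC=1>>c1ccc(cc1)-c1nc2c(c(O)c1)=[C:8](O)[C@H:9]([C:7]([C:4]=2C1=CCN(CC1)C)=[O:5])[CH2:3][CH:2]=[CH2:6]`.

The forecaster thought of a thermal shift of the allyl unit from oxygen onto the ring carbon C9. It reasoned that the immediate product would be a dienone without its aromatic ring, and it expected the transition state to carry much of that cost. It judged that C4 was blocked by its substituent and that C9 was the natural target. It reasoned that attack at C9 would force a quinoid pattern across both rings, including the pyridine ring. The forecaster argued that this pattern should push the barrier up. It also reasoned that the hydroxyl group on C8 should make C9 more nucleophilic. The forecaster thought that the substituent on C4 should ease the cleavage of the ether. Those two effects were expected to trim the barrier. The forecaster reasoned that the ring's resistance to change should leave C6-O5 strongly stretched at the transition state. It expected C3-C9 to be long there as well.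

Back to the drawing. In the reactant O5 is bonded to C7 and carries the allyl chain C6, C2, C3, with the double bond between C2 and C3. C7 has C4 and C9 as ring neighbours. C9 carries the only hydrogen on that carbocycle, C8 a hydroxyl group, and C4 the nitrogen ring. The carbocycle is fused to a pyridine ring with a phenyl group and a second hydroxyl group. Between reactant and product C3-C9 forms and C6-O5 breaks. O5-C7 turns into a double bond, C2-C6 rises to a double bond, and C3-C2 turns into a single bond.

In kind, the step is the Claisen rearrangement of an allyl aryl ether.

Both energies and geometries rest on the neural network potential OrbMol v2. The measure is gas-phase electronic energy, from the minimum at the start of the path, unless noted.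

The step comes with a reaction energy of 14.3 kcal/mol from the first minimum to the last. The calculation puts the climb at a barrier of 39.5 kcal/mol; the blind forecast of 35.0 kcal/mol for the barrier lies 4.5 kcal/mol under the calculated value. The barrier rests on one starting conformer.

GFN2-xTB yielded the bond orders, of Wiberg's kind. The two drawn bonds appear as C3-C9 with a bond order of 0.38 at the saddle point and C6-O5 with a bond order of 0.34. The allyl chain has C2-C6 with a bond order of 1.47 and C3-C2 with a bond order of 1.44. Around C7 the computed structure has O5-C7 with a bond order of 1.41, C7-C9 with a bond order of 1.15 and C7-C4 with a bond order of 1.23. The ring also has C9-C8 with a bond order of 1.25.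

Now the distances, ether side: the computation shows C6-O5 at 1.43 Å at the start of the path. Next to it stands C6-O5 measuring 2.04 Å in the transition structure; the guess of 2.20 Å for C6-O5 is 0.16 Å longer than the calculated value. The new bond appears as C3-C9 measuring 1.56 Å at the path's end. Beside it comes C3-C9 measuring 2.11 Å at the transition state; the forecast of 2.30 Å for C3-C9 is 0.19 Å longer than the calculated value. The potential was built to copy ωB97M-V with def2-TZVPD. The energy of the saddle point was lowered by three tenths of a kcal/mol, a correction fitted to DFT on similar steps.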